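In `C[Si:5](C)(C)[C@@H:6]1[CH:3]=[CH:2][CH:7]=[C:4]1F` the trimethylsilyl group sits on C6, a ring carbon that also bears one hydrogen. The ring has five carbons and two double bonds. C4 is a neighbour of C6 and carries the fluorine, and it is double-bonded to C7. C3 is the other neighbour of C6 and is double-bonded to C2. In `C[Si:5](C)(C)[C:4]1(F)[CH:6]=[CH:3][CH:2]=[CH:7]1` silicon and fluorine both stand on C4. The step moves the silyl group from C6 to its neighbour: the new bond Si5-C4 forms and Si5-C6 breaks. C6-C3 and C7-C2 each rise to a double bond, while C4-C7 and C2-C3 each drop to a single bond.

The forecaster reasoned that a silyl group should migrate around such a ring with ease. It reasoned that the long and polarisable silicon-carbon bond and the low-lying empty orbitals on silicon would let the silicon bridge C6 and C4 in a three-centre transition state. The forecaster judged that this shift should be easier than a hydrogen or alkyl shift. Fluorine on C4 was expected to stabilise partial carbanionic character in the ring and would not raise the barrier. The forecaster argued that fluorine should prefer a saturated carbon over a vinylic position, which is probably mistaken because a single fluorine usually favours the vinylic position, and that the silyl group would stay on a saturated site. A penalty for holding silicon and fluorine on one carbon was expected to offset part of that supposed gain. On that reasoning the product should still lie below the reactant.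

Unless something else is named, an energy here is an electronic energy at ωB97M-V/def2-TZVP on geometries from B3LYP-D3(BJ)/def2-SVP in the gas phase, and a barrier is counted from the reactant at its lowest located minimum. For the silyl shift the calculation gives a barrier in electronic energy above the reactant at its lowest located minimum at ωB97M-V/def2-TZVP//B3LYP-D3(BJ)/def2-SVP in the gas phase that comes to 18.8 kcal/mol. The blind forecast of 15.0 kcal/mol for the barrier in electronic energy above the reactant at its lowest located minimum at ωB97M-V/def2-TZVP//B3LYP-D3(BJ)/def2-SVP in the gas phase was 3.8 kcal/mol too low. Zero-point energy is the vibrational energy that a molecule retains in its lowest vibrational state. Next comes a barrier in electronic energy with zero-point energy above the reactant at its lowest located minimum at ωB97M-V/def2-TZVP//B3LYP-D3(BJ)/def2-SVP in the gas phase that comes to 18.5 kcal/mol. Thermal terms then bring a barrier in enthalpy above the reactant at its lowest located minimum at ωB97M-V/def2-TZVP//B3LYP-D3(BJ)/def2-SVP in the gas phase that comes to 18.0 kcal/mol. The step to free energy yields a barrier in free energy (harmonic, 1 atm) above the reactant at its lowest located minimum at ωB97M-V/def2-TZVP//B3LYP-D3(BJ)/def2-SVP in the gas phase that comes to 19.3 kcal/mol. With the low modes treated after Grimme, the saddle point stands at a barrier in free energy (low modes after Grimme, 1 atm) above the reactant at its lowest located minimum at ωB97M-V/def2-TZVP//B3LYP-D3(BJ)/def2-SVP in the gas phase that comes to 19.2 kcal/mol. A change of standard state leaves a barrier in free energy (harmonic, 1 M) above the reactant at its lowest located minimum at ωB97M-V/def2-TZVP//B3LYP-D3(BJ)/def2-SVP in the gas phase that comes to 19.3 kcal/mol in the harmonic treatment. The low-mode treatment at that standard state has a barrier in free energy (low modes after Grimme, 1 M) above the reactant at its lowest located minimum at ωB97M-V/def2-TZVP//B3LYP-D3(BJ)/def2-SVP in the gas phase that comes to 19.2 kcal/mol.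

What remains is the energy of the product. Between reactant and product stands a reaction energy in electronic energy between the separate, relaxed molecules of the two sides at ωB97M-V/def2-TZVP//B3LYP-D3(BJ)/def2-SVP in the gas phase that comes to 8.0 kcal/mol. The blind forecast of -3.0 kcal/mol for the reaction energy in electronic energy between the separate, relaxed molecules of the two sides at ωB97M-V/def2-TZVP//B3LYP-D3(BJ)/def2-SVP in the gas phase was 11.0 kcal/mol too low.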